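In `C[n:4]1[n:3][n:1][c:7](-c2ccc(Cl)o2)[n:5]1>>C[N-:4][N+:5]#[C:7]c1ccc(Cl)o1.[N:3]#[N:1]`, C7-N1 and N4-N3 have to break, two bonds of the same ring. No bond has to be made between atoms that start apart. The reactant is a tetrazole, a five-membered ring of four nitrogen atoms and one carbon atom, with the atoms in the order N4, N3, N1, C7, N5 and back to N4. A methyl group sits on N4, between N3 and N5. C7, the one ring carbon, stands between N1 and N5 and bears a furan ring, attached through a furan carbon next to the furan oxygen. The carbon on the other side of that oxygen bears a chlorine atom. N3, N1 and N5 carry no substituent. The two breaks free the neighbouring atoms N3 and N1 from the ring, and they leave as a molecule of dinitrogen, drawn with a triple bond. The remaining atoms make up an open chain from N4 through N5 to C7. New in this chain are a triple bond drawn between C7 and N5, a formal positive charge on N5 and a formal negative charge on N4.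

The numbers of 48 reactions of our own computing, each, as drawn, a loss of dinitrogen from a 2-substituted tetrazole to a nitrile imine, stand together on a card (a summary in numbers, counted over reactions of one class) of this reaction's class; these reactions all start from a 2-methyltetrazole whose position 5 bears a furan-2-yl ring with a group at its own position 5. A barrier counts from the minimum at the reactant end of the path; all energies are electronic, at ωB97M-V/def2-TZVP//B3LYP-D3(BJ)/def2-SVP in the gas phase. 51.4 kcal/mol is the card's median barrier, and 50.6 kcal/mol to 52.1 kcal/mol holds eight of ten of its barriers. For a member left out, the estimate by the others' median lies 0.5 kcal/mol from its calculated barrier on the mean; it comes within two kcal/mol for 100% of the members. Made without this reaction, the estimate is 51.4 kcal/mol. The calculation on this reaction itself puts the barrier at 51.4 kcal/mol. Against the card's middle eight tenths this barrier lies inside the span. The estimate came out exactly right, to the tenth; the card's mean error is 0.5 kcal/mol. At the saddle point, C7-N1: between 1.80 Å and 1.81 Å in eight of ten of the card's reactions, 1.81 Å by the card's estimate, 1.80 Å in the calculation; N4-N3: between 2.07 Å and 2.13 Å in eight of ten of the card's reactions, 2.10 Å by the card's estimate, 2.09 Å in the calculation.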